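`COc1ccccc1[CH2:5][CH2:9][S@@:8](C)=[O:6]>>COc1ccccc1[CH:5]=[CH2:9].C[S:8][OH:6]`

`CCC[CH2:5][CH2:9][S@:8](C)=[O:6]>>CCC[CH:5]=[CH2:9].C[S:8][OH:6]`

One class holds both reactions shown: taken from left to right as drawn, either one is a sulfoxide syn elimination.

The group on C5 is the single change between the two structures: a 2-methoxyphenyl ring in the 2-methoxyphenyl member, a straight propyl chain in the propyl member. On the left-hand side of each reaction stands one molecule, a sulfoxide, in which C5 carries H5 and is joined to C9, and C9 is joined to S8, which bears a methyl group and O6. On the right-hand side stand two molecules. One is an alkene with C9 as its methylene end; the other is a small sulfur compound in which O6 carries the former H5. The H5-O6 bond is new on the right-hand side. The H5-C5 bond and the C9-S8 bond are gone, C5-C9 rises to a double bond, and S8-O6 drops to a single bond. These changes are the same in both members. The varied group sits directly on C5, an atom whose bonds change, on both sides of each reaction. It is attached through a ring carbon in the 2-methoxyphenyl member and through the end carbon of the chain in the propyl member. The methoxy group stands on the ring carbon next to the one bonded to C5.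

The four numbers rest on the structures optimised at B3LYP-D3(BJ)/def2-SVP; both reaction energies are defined alike: the difference between the separate, relaxed molecules of the two sides, with the left-hand side subtracted; two reaction energies within 1.0 kcal/mol of each other are too close to call; otherwise the more negative one is named as the lower; the four reaction energies are electronic energies, computed for the gas phase.

The 2-methoxyphenyl member has a reaction energy of 17.7 kcal/mol at M06-2X/def2-TZVP, the propyl member one of 16.3 kcal/mol: the propyl member is lower in reaction energy by 1.4 kcal/mol.

Taken at ωB97M-V/def2-TZVP, the reaction energy is 20.0 kcal/mol in the 2-methoxyphenyl member's case and 17.7 kcal/mol in the propyl member's; the two differ by 2.3 kcal/mol, with the propyl member the lower.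

The propyl member's reaction energy less the 2-methoxyphenyl member's equals the energy of an exchange on paper, in which the propyl member's reaction runs forwards and the 2-methoxyphenyl member's backwards.

From M06-2X/def2-TZVP to ωB97M-V/def2-TZVP, +2.3 kcal/mol is the shift of the 2-methoxyphenyl member's reaction energy and +1.4 kcal/mol that of the propyl member's; the difference was -1.4 kcal/mol and becomes -2.3 kcal/mol: a change of 0.9 kcal/mol.

From 74 reactions of this class 79 pairs were formed and counted: the median shift of a reaction energy is 1.9 kcal/mol in size, the median change of a difference 0.2 kcal/mol; eight in ten differences change by 0.5 kcal/mol or less; a lower member is named at M06-2X/def2-TZVP in 51 pairs; at ωB97M-V/def2-TZVP that member stays lower in 48, gives way in none, and the call is too close in 3; the pairs counted for the class include this pair.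

On a further pair from this class, the difference at ωB97M-V/def2-TZVP can be put equal to the one at M06-2X/def2-TZVP, a rule that is off by 0.5 kcal/mol or less eight times out of ten; the lower member stays the lower in 48 of 51 pairs that can be ranked; for a single reaction energy the median shift is 1.9 kcal/mol: at least twice a difference's 0.2 kcal/mol; what is measured is the change of level, not the error of either level.

Carried over unchanged, this pair's difference would be off by 0.9 kcal/mol, outside the 0.5 kcal/mol allowed; the ranking is the same both times: the propyl member lies lower at M06-2X/def2-TZVP and at ωB97M-V/def2-TZVP.

How often such an estimate holds was counted on some computed cases of the class; for further cases it may hold less often.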